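Shown only the structures, a forecaster would look first to the five-membered ring. The step as drawn is `CC(C)(CC#N)[c:7]1[n:4][s:3][c:1](=O)[o:8]1>>CC(C)(CC#N)[C:7]#[N+:4][S-:3].O=[C:1]=[O:8]`. The step drawn here, read from left to right, is a loss of carbon dioxide from a 1,3,4-oxathiazol-2-one to a nitrile sulfide. The ring is built from C7, N4, S3, C1 and O8. C1 carries the exocyclic oxygen, and C7 carries a quaternary carbon with two methyl groups and a cyanomethyl arm. The bonds drawn as breaking are C7-O8 and S3-C1, and no bond is drawn as forming. C1 leaves with O8 and the exocyclic oxygen as carbon dioxide, while C7, N4 and S3 stay joined in the nitrile sulfide, where C7-N4 is drawn as a triple bond.

The forecaster reasoned that S3-C1 should be the longer, weaker and more polarizable of the two breaking bonds. It expected that bond to be far advanced at the transition state, since C1 should be stabilized on its way toward carbon dioxide. The forecaster judged C7-O8 to be shorter and stiffer, and it reasoned that cleaving this bond would build charge separation in the nitrile sulfide fragment. It expected C7-O8 to lag, stretched but still clearly interacting. The forecaster pictured the nitrile sulfide as a high-energy dipole and expected only the carbon dioxide fragment to be strongly stabilized. It concluded that the reaction should be near thermoneutral or mildly endothermic, so the transition state should sit near the middle of the path. The forecaster expected the stabilization of the carbon dioxide fragment to keep the barrier toward the lower side of the range it thought likely.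

The energies come next. Unless something else is named, an energy here is an electronic energy at ωB97M-V/def2-TZVP on geometries from B3LYP-D3(BJ)/def2-SVP in the gas phase, and a barrier is counted from the minimum at the reactant end of the path. For the overall change, the calculation arrives at a reaction energy in electronic energy between the minima at the two ends of the path at ωB97M-V/def2-TZVP//B3LYP-D3(BJ)/def2-SVP in the gas phase that comes to 18.1 kcal/mol. At this level, the reaction is further uphill than the forecaster expected. The climb to the saddle point comes out as a barrier in electronic energy above the minimum at the reactant end of the path at ωB97M-V/def2-TZVP//B3LYP-D3(BJ)/def2-SVP in the gas phase that comes to 39.6 kcal/mol. The blind forecast of 33.0 kcal/mol for the barrier in electronic energy above the minimum at the reactant end of the path at ωB97M-V/def2-TZVP//B3LYP-D3(BJ)/def2-SVP in the gas phase was 6.6 kcal/mol too low.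

The geometry of that saddle point, which has a single imaginary frequency of 393i cm-1, answers the question of the ring bonds. The oxygen side of the ring starts with C7-O8 measuring 1.37 Å at the reactant end of the path, and the optimised structure of the saddle point has C7-O8 measuring 2.07 Å at the transition state. The forecast of 1.95 Å for C7-O8 was 0.12 Å too short, which counts as a hit. On the sulfur side, the ring starts with S3-C1 measuring 1.79 Å at the reactant end of the path, and the saddle point has S3-C1 measuring 2.19 Å at the transition state. The forecast of 2.35 Å for S3-C1 was 0.16 Å too long.

Bond orders give a second view of the same structure. By bond order is meant the Wiberg bond order in the IAO basis, by charge the IAO charge, at B3LYP-D3(BJ)/def2-SVP. The saddle point shows C7-O8 with a bond order of 0.25 at the transition state and S3-C1 with a bond order of 0.53. Beside them stand C7-N4 with a bond order of 2.30 and C1-O8 with a bond order of 1.53. In the motion across the saddle point, of the stretching of the two breaking bonds in the imaginary mode, C7-O8 makes up 61%. The path runs in one stage, with a synchronicity of 0.79 at the transition state. At the transition state, C7-O8 is further along than S3-C1. In terms of progress, C7-O8 has covered 76% of the way to its product bond order at the transition state, and S3-C1 has covered 49% of the way to its product bond order. The forecaster's guess that C7-O8 would lag behind S3-C1 does not hold. On average the two breaking bonds stand at 63% of their change in bond order. On the position of the transition state along the path, the blind forecast that the transition state would be central does not hold: the saddle point is late.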